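In the reaction `CO[C:7]([C+:4](C)[CH:2]=[CH2:1])=[CH2:5]>>CO[C:7]1=[C:4](C)[CH+:2][CH2:1][CH2:5]1`, the groups at and beside the reacting atoms can be read directly off the drawing. The reactant `[CH2:1]=[CH:2][C+:4](C)[C:7](=[CH2:5])OC` is an open chain of five carbons, running C1, C2, C4, C7, C5, with one branch on each of two inner carbons. The formal positive charge stands on the middle carbon of the chain, C4, and this carbon also bears a methyl group. Its neighbour C7 bears a methoxy group, attached through the oxygen. Its other neighbour, C2, bears one hydrogen and no other group. The two ends of the chain, C1 and C5, are methylene ends, each with two hydrogens. C5 is therefore directly bonded to the carbon that holds the methoxy group, while C1 is directly bonded to the carbon that holds only a hydrogen. The methyl group on C4 stands at the same count of bonds from either end of the chain.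

As drawn, from left to right, this step is a 4 pi electrocyclic ring closure of a pentadienyl cation.

The two methylene ends are the atoms that become joined: C1-C5 forms, and this is the one new bond of the step. In the reactant, each end is drawn with a double bond into the chain. C1-C2 drops to a single bond. C7-C5 drops to a single bond as well. The new bond closes a five-membered ring made of carbon atoms alone, and both branches remain in place on it. The drawings fix the connectivity and the formal charges; they carry no distance and no energy. In the product `CO[C:7]1=[C:4](C)[CH+:2][CH2:1][CH2:5]1`, the formal positive charge is drawn on C2, which still bears its one hydrogen. The ring's one double bond joins the carbon bearing the methoxy group to the carbon bearing the methyl group. C1 and C5 are now neighbours in the ring, and each of them is a methylene carbon with two hydrogens.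

Energies are electronic, at B3LYP-D3(BJ)/def2-SVP in the gas phase, counted from the minimum at the reactant end of the path; how far a bond has come means the share made of its change in Wiberg bond order between the path's two ends. 3.9 kcal/mol up to the saddle point, -40.8 kcal/mol from end to end of the path. The saddle point in numbers: C1-C5 2.45 Å (bond order 0.32). The 180 steps of its class, computed alike, have a median of 29% for how far the forming bond has come at the saddle point, and eight of ten lie between 21% and 43%; here it is 24%: this step lies inside that span. Of these steps the half with a reaction energy of -21.1 kcal/mol or under has its saddle points at a median of 25%, the other half at 38%: in this class the bonds have come less far at the saddle points of the more downhill steps; this step is of the more downhill half. Beside two other classes computed alike, from the most downhill on, each with its median reaction energy and the median of how far the bonds have come at its saddle points: 39 steps of the kind a 1,3-dipolar cycloaddition of a nitrile imine to an imine: -52.4 kcal/mol, 21%; this step's own class, 180 steps: -21.1 kcal/mol, 29%; 210 steps of the kind an electrocyclic ring opening of a cyclobutene: -9.5 kcal/mol, 45%. In this step's class the bonds have come within 14 points of the class's median in eight of ten or more of the steps: so much to allow for on a next step of the class; less far the more downhill that next step is.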